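`CC[C:7](=O)[O:1]/[C:2](C)=[N:3]/c1ccccc1Cl`

A: C2 carries a methyl group, the oxygen O1 and a double bond to N3. N3 bears a phenyl ring with a chlorine on the ring carbon next to the point of attachment. O1 is also bonded to C7, the carbonyl carbon of a propanoyl group.

B: So C2 links O1 to N3, and C7 hangs on O1. Where does the step lead?

A: As drawn, the step is `CC[C:7](=O)[O:1]/[C:2](C)=[N:3]/c1ccccc1Cl>>CC[C:7](=O)[N:3](c1ccccc1Cl)[C:2](C)=[O:1]`.

B: Which bonds change?

A: N3-C7 forms and O1-C7 breaks. C2-O1 rises to a double bond, and C2-N3 drops to a single bond. The product has two carbonyl groups and the aryl ring on N3.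

A: The step drawn here, read from left to right, is a Mumm rearrangement.

B: Where do the geometries come from?

A: The saddle point and the minima on both sides were optimised at B3LYP-D3(BJ)/def2-SVP in the gas phase. Every other level is a single point on those geometries.

B: How far does the barrier differ from level to level, and how high is it at each?

A: Before any figure, unless the sentence names something else, read every energy as electronic energy at B3LYP-D3(BJ)/def2-SVP in the gas phase and every barrier as measured from the reactant at its lowest located minimum. Take the shifts one level at a time.

B: What happens at B3LYP/6-31G(d)?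

A: In electronic energy in the gas phase, the change from B3LYP-D3(BJ)/def2-SVP to B3LYP/6-31G(d)//B3LYP-D3(BJ)/def2-SVP moves the barrier, counted from the reactant at its lowest located minimum, by 0.8 kcal/mol: the two values count as about the same.

B: And at M06-2X/6-31G(d)?

A: In electronic energy in the gas phase, the change from B3LYP-D3(BJ)/def2-SVP to M06-2X/6-31G(d)//B3LYP-D3(BJ)/def2-SVP raises the barrier, counted from the reactant at its lowest located minimum, by 4.7 kcal/mol.

B: Now PBE0-D3(BJ)/def2-SVP.

A: In electronic energy in the gas phase, the change from B3LYP-D3(BJ)/def2-SVP to PBE0-D3(BJ)/def2-SVP//B3LYP-D3(BJ)/def2-SVP moves the barrier, counted from the reactant at its lowest located minimum, by 0.0 kcal/mol: the two values count as about the same.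

B: Then the triple-zeta basis, PBE0-D3(BJ)/def2-TZVP.

A: In electronic energy in the gas phase, the change from B3LYP-D3(BJ)/def2-SVP to PBE0-D3(BJ)/def2-TZVP//B3LYP-D3(BJ)/def2-SVP moves the barrier, counted from the reactant at its lowest located minimum, by 0.4 kcal/mol: the two values count as about the same.

B: What are the barriers themselves?

A: Level by level, the barrier in electronic energy above the reactant at its lowest located minimum in the gas phase, always with the saddle point and the minima on both sides as optimised at B3LYP-D3(BJ)/def2-SVP, comes to 16.3 kcal/mol at B3LYP-D3(BJ)/def2-SVP, 17.1 kcal/mol at B3LYP/6-31G(d), 21.0 kcal/mol at M06-2X/6-31G(d), 16.3 kcal/mol at PBE0-D3(BJ)/def2-SVP and 15.9 kcal/mol at PBE0-D3(BJ)/def2-TZVP.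

B: What about the energy between the two ends of the step?

A: The step comes with a -14.6 kcal/mol reaction energy at B3LYP-D3(BJ)/def2-SVP in the gas phase, in electronic energy, between the reactant and the product, each at its lowest located minimum. The first single point gives a -11.8 kcal/mol reaction energy at B3LYP/6-31G(d)//B3LYP-D3(BJ)/def2-SVP in the gas phase, in electronic energy, between the reactant and the product, each at its lowest located minimum. Next comes a -12.7 kcal/mol reaction energy at M06-2X/6-31G(d)//B3LYP-D3(BJ)/def2-SVP in the gas phase, in electronic energy, between the reactant and the product, each at its lowest located minimum. The calculation then has a -15.3 kcal/mol reaction energy at PBE0-D3(BJ)/def2-SVP//B3LYP-D3(BJ)/def2-SVP in the gas phase, in electronic energy, between the reactant and the product, each at its lowest located minimum. The last entry is a -13.2 kcal/mol reaction energy at PBE0-D3(BJ)/def2-TZVP//B3LYP-D3(BJ)/def2-SVP in the gas phase, in electronic energy, between the reactant and the product, each at its lowest located minimum.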